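`C[n:8]1[n:7][n:9][c:5](-c2ccccc2-c2ccccc2)[n:1]1>>C[N-:8][N+:1]#[C:5]c1ccccc1-c1ccccc1.[N:7]#[N:9]`

`CCOc1ccccc1-[c:5]1[n:9][n:7][n:8](C)[n:1]1>>CCOc1ccccc1[C:5]#[N+:1][N-:8]C.[N:9]#[N:7]`

The pair shown is made of two reactions of a single class: from left to right as drawn, a loss of dinitrogen from a 2-substituted tetrazole to a nitrile imine each time.

Both reactions start the same way: one molecule on the left-hand side, built on a five-membered tetrazole ring of four nitrogens and one carbon, with a benzene ring attached to that carbon. In the phenyl member and in the ethoxy member alike, the ring carbon is C5, the nitrogen carrying the methyl group is N8, and the ring runs N8, N7, N9, C5, N1 and back to N8. The right-hand side has two molecules in each case: dinitrogen, made of N7 and N9, and an open chain in which the benzene ring is attached to C5, C5 to N1, N1 to N8, and N8 to the methyl group. That chain carries a formal plus charge on N1 and a formal minus charge on N8. Two ring bonds are gone on the right-hand side: C5-N9 breaks and N8-N7 breaks. C5-N1 is drawn there as a triple bond, and N7-N9 as the triple bond of dinitrogen. The one group that differs is a substituent on the benzene ring: the phenyl member carries a second phenyl ring, the ethoxy member an ethoxy group. In both members it stands on the benzene carbon next to the one bonded to C5, on the left-hand side and on the right-hand side alike. That puts it further off: it is on no atom whose bonds change, and on no neighbour of one.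

A reaction energy is, for both members, the difference between the separate, relaxed molecules of the two sides, left-hand side subtracted from right-hand side; reactants and products keep their gas-phase structures, and the solvent model is applied to these in a single-point calculation; which member has the lower, that is the more negative, reaction energy is said only for differences above 1.0 kcal/mol; the level B3LYP-D3(BJ)/def2-SVP and electronic energy are common to the four reaction energies.

The reaction energies in the gas phase are 23.1 kcal/mol (the phenyl member) and 24.6 kcal/mol (the ethoxy member); the difference comes to 1.5 kcal/mol, and the lower value belongs to the phenyl member.

The phenyl member's reaction energy in a conductor-like polarizable continuum model of acetonitrile amounts to 26.4 kcal/mol, the ethoxy member's to 27.3 kcal/mol; the two differ by 0.9 kcal/mol: too close to call.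

On paper, the ethoxy member's reaction forwards and the phenyl member's backwards add up to an exchange, whose energy is the ethoxy member's reaction energy less the phenyl member's.

Between the gas phase and the conductor-like model of acetonitrile the shifts in reaction energy are +3.3 kcal/mol for the phenyl member, +2.7 kcal/mol for the ethoxy member; that takes the difference from +1.5 kcal/mol to +0.9 kcal/mol: a change of 0.6 kcal/mol.

In this class, where 46 pairs of 46 reactions are counted, 0.6 kcal/mol is the median size of a difference's change, 2.2 kcal/mol that of a reaction energy's shift; in eight pairs out of ten the change is 1.6 kcal/mol or less; ranking is possible in the gas phase for 29 pairs: in the conductor-like model of acetonitrile the ranking comes out the same in 23, opposite in none, too close to call in 6; this pair is part of that count.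

On a further pair from this class, the difference in the gas phase is kept as the estimate in the conductor-like model of acetonitrile, with 1.6 kcal/mol either way covering eight cases out of ten; the ranking is kept in 23 of 29 ranked pairs; the 0.6 kcal/mol of a difference compares with 2.2 kcal/mol for a reaction energy on its own: at least double; the accuracy of the continuum model is not what these counts test.

This pair: a change of 0.6 kcal/mol in the difference, within the 1.6 kcal/mol that covers eight pairs in ten; in the gas phase the lower reaction energy belongs to the phenyl member; in the conductor-like model of acetonitrile the call is too close.

How often such an estimate holds was counted on some computed cases of the class; for further cases it may hold less often.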